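I begin with the drawing: `c1(N(C[CH:2]=[CH2:9])C(=O)NS(=O)(=O)c2c(Cl)cccc2)[c:8]cc(nc1)S(N)(=O)=O>>N1(C(NS(=O)(=O)c2c(cccc2)Cl)=O)c2cnc(c[c:8]2[CH2:9][CH:2]C1)S(=O)(N)=O`. C8 is a carbon of a pyridine ring, and it carries the radical. One ring neighbour of C8 bears only hydrogen. Beyond that neighbour stands the ring carbon with the sulfonamide group. The other ring neighbour of C8 bears the chain nitrogen. That nitrogen holds two groups: an allyl group and a carbonyl group. The carbonyl group leads on to a second nitrogen, which carries a chlorophenylsulfonyl group. In the allyl group, C2 is the inner alkene carbon and C9 is the terminal methylene.

The step is an attack of an aryl radical on an allyl group that makes a six-membered ring.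

Now I list the changes. C9-C8 forms. C9-C2 falls to a single bond. I see no drawn bond break. The product carries its radical on C2.

Two questions follow. How long is the forming bond at the transition state? How much has C9-C2 stretched there? I take the reactant as my reference: it has a C9-C2 separation of 1.32 Å at the path's reactant end. The transition state has a C9-C8 separation of 2.33 Å in the transition structure and a C9-C2 distance of 1.35 Å at the saddle point. The product has a C9-C8 length of 1.51 Å at the product end of the path and a C9-C2 distance of 1.49 Å at the product end.

That settles the geometry, so I turn to the energy. One convention comes with it: gas-phase electronic energy is meant, measured from the starting minimum. Both energies and geometries were produced by OrbMol v2 (a neural network potential).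

How high is the climb? The computation shows a barrier of 3.4 kcal/mol. And where does the step finish? I get a reaction energy of -40.3 kcal/mol between the two end minima. The barrier rests on one initial conformer. The potential was fitted to ωB97M-V with def2-TZVPD.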